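How high is the barrier when this ring gives up carbon dioxide, and how much does that number depend on the level of theory?

Start with the structures: `O=[c:2]1[o:3][n:6][c:9]([CH2:1]CC2CCC2)[o:5]1>>O=[C:2]=[O:3].C1CC(C[CH2:1][N:6]=[C:9]=[O:5])C1`. The five-membered ring runs through C2, O3, N6, C9 and O5. C2 carries the carbonyl oxygen outside the ring and stands between the two ring oxygens, and O3 is bonded to N6. C9 carries the side chain through the methylene carbon C1, and that chain goes on through a second methylene to a cyclobutane ring.

The step drawn here, read from left to right, is a loss of carbon dioxide from a dioxazolone to an isocyanate (the Lossen type).

Now read the two sides against each other. C1-N6 forms as the new bond, so the methylene carbon moves from C9 to N6. C1-C9 breaks, N6-O3 breaks and C2-O5 breaks. C9-O5 rises to a double bond, and O3-C2 rises to a double bond.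

The saddle point of this step and the minima on both sides were optimised at B3LYP-D3(BJ)/def2-SVP. Each further level here is a single point on those geometries. Two questions are open. How high is the saddle point at the level of the optimisation? What do the single points give?

A convention comes in here: barriers are counted from the reactant at its lowest located minimum; unless something else is named they are given in electronic energy, in the gas phase, at B3LYP-D3(BJ)/def2-SVP. For the optimised structures, the calculation finds a 39.8 kcal/mol barrier in electronic energy above the reactant at its lowest located minimum at B3LYP-D3(BJ)/def2-SVP in the gas phase. The first single point gives a 38.5 kcal/mol barrier in electronic energy above the reactant at its lowest located minimum at B3LYP/def2-SVP//B3LYP-D3(BJ)/def2-SVP in the gas phase. The second single point gives a 43.6 kcal/mol barrier in electronic energy above the reactant at its lowest located minimum at ωB97X-D/def2-TZVP//B3LYP-D3(BJ)/def2-SVP in the gas phase.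

Now the reaction energies. The optimised structures come with a -38.1 kcal/mol reaction energy in electronic energy between the separate, relaxed molecules of the two sides at B3LYP-D3(BJ)/def2-SVP in the gas phase. The first single point gives a -42.3 kcal/mol reaction energy in electronic energy between the separate, relaxed molecules of the two sides at B3LYP/def2-SVP//B3LYP-D3(BJ)/def2-SVP in the gas phase. The second single point gives a -39.4 kcal/mol reaction energy in electronic energy between the separate, relaxed molecules of the two sides at ωB97X-D/def2-TZVP//B3LYP-D3(BJ)/def2-SVP in the gas phase.

How large is each shift of the barrier against the level of the optimisation? Taking the single points in the same order, in electronic energy in the gas phase, the change from B3LYP-D3(BJ)/def2-SVP to B3LYP/def2-SVP//B3LYP-D3(BJ)/def2-SVP lowers the barrier, counted from the reactant at its lowest located minimum, by 1.4 kcal/mol. Next, in electronic energy in the gas phase, the change from B3LYP-D3(BJ)/def2-SVP to ωB97X-D/def2-TZVP//B3LYP-D3(BJ)/def2-SVP raises the barrier, counted from the reactant at its lowest located minimum, by 3.8 kcal/mol.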